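`C[Si:3](C)(C)[CH2:1][C:9](C1CC1)=[O:6]>>C[Si:3](C)(C)[O:6][C:9](C1CC1)=[CH2:1]`

`C[Si:3](C)(C)[CH2:1][C:9](C=O)=[O:6]>>C[Si:3](C)(C)[O:6][C:9](C=O)=[CH2:1]`

As drawn, from left to right, either reaction is a 1,3-shift of a silyl group from carbon to oxygen.

What stays the same in both reactions is the reacting core. Each starting molecule is a ketone with a trimethylsilyl group on the carbon beside the carbonyl: Si3 carries three methyl groups and is bonded to the methylene carbon C1, C1 is bonded to the carbonyl carbon C9, and C9 is double-bonded to O6. In the cyclopropyl member and the formyl member alike, Si3-O6 forms and Si3-C1 breaks; C1-C9 rises to a double bond and C9-O6 drops to a single bond. The three methyl groups on silicon keep their bonds. The one group that is changed stands on C9. C9 takes part in neither of the bonds that form or break, and it is directly bonded to C1 and O6, the two atoms that change partner at silicon. The cyclopropyl member carries a three-membered carbon ring at that position, joined through one ring carbon. The formyl member carries a formyl group there, with its own carbon-oxygen double bond beside the ketone. Each product is a silyl enol ether: C1 is now a terminal methylene, O6 bears the silyl group, and the changed group is drawn intact on C9.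

No structure is optimised anew in the solvent model: the geometries are the gas-phase ones; every barrier below is an electronic energy at B3LYP-D3(BJ)/def2-SVP; either member's barrier starts from the reactant at its lowest located minimum; no lower barrier is named where the two lie within 1.0 kcal/mol.

In the gas phase the barrier is 34.1 kcal/mol for the cyclopropyl member and 37.1 kcal/mol for the formyl member; the gap is 3.0 kcal/mol, and the lower barrier is the cyclopropyl member's.

In a conductor-like polarizable continuum model of acetonitrile the calculation gives 35.9 kcal/mol for the cyclopropyl member and 37.6 kcal/mol for the formyl member: the two lie 1.7 kcal/mol apart, and the cyclopropyl member has the lower barrier.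

From the gas phase to the conductor-like model of acetonitrile the cyclopropyl member's barrier moves by +1.8 kcal/mol and the formyl member's by +0.5 kcal/mol; the formyl member's barrier less the cyclopropyl member's makes a gap of +3.0 kcal/mol before the change and of +1.7 kcal/mol after, a move of 1.3 kcal/mol.

With 196 pairs of 185 reactions of this class counted, by size, the median move is 0.8 kcal/mol for a barrier and 0.5 kcal/mol for a gap, and eight gaps of ten move by 0.9 kcal/mol or less; among the 127 pairs with a called gap in the gas phase the order is the same in the conductor-like model of acetonitrile for 114, the other way round for none and too close to call for 13; this pair is among those counted.

Where a further pair of the class comes in, carry the gap over from the gas phase to the conductor-like model of acetonitrile unchanged and allow 0.9 kcal/mol, which covers eight cases of ten; against a gap's 0.5 kcal/mol, a barrier's own median move is 0.8 kcal/mol: more, but not twice as much; the 0.9 kcal/mol comes from the spread of the gaps' moves and says nothing of the error of the continuum model.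

For this pair the gap's move is 1.3 kcal/mol: beyond the 0.9 kcal/mol that covers eight cases of ten; and the order stands: the lower barrier is the cyclopropyl member's in the gas phase and in the conductor-like model of acetonitrile.

How often such an estimate holds was counted on some computed cases of the class; for further cases it may hold less often.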